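`C/[N+:9]([CH2-:1])=[CH:2]/[C:6](C)=O.C/[CH:5]=[CH:4]\OC(F)(F)F`

I start with what stays the same. Both reactions use one alkene, `C/C=C\OC(F)(F)F`. Both dipoles carry a methyl group on N9 and a methylene end at C1. The acetyl reaction as drawn is `C/[N+:9]([CH2-:1])=[CH:2]/[C:6](C)=O.C/[CH:5]=[CH:4]\OC(F)(F)F>>C[N:9]1[CH2:1][C@@H:5](C)[C@@H:4](OC(F)(F)F)[C@@H:2]1[C:6](C)=O`. I read it atom by atom. C2 bonds to C4, C1 bonds to C5, and a five-membered ring closes. C4-C5 drops to a single bond, and so does C2-N9.

Now the one change. The acetyl dipole is `[CH2-:1]/[N+:9](C)=[CH:2]\[C:6](C)=O`, and the vinyl dipole is `C=C/[CH:2]=[N+:9](\[CH2-:1])C`. The varied group sits directly on C2, an atom that gains a bond. I fix that and move on. Three questions are open. What does this swap do to the barrier? How long is each new bond at the transition state? How far has each one come?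

The barrier comes before anything else. Energies are given in electronic energy at ωB97M-V/def2-TZVP//B3LYP-D3(BJ)/def2-SVP in the gas phase and a barrier is counted from the separated molecules, unless something else is named. In the calculation, going from the acetyl member to the vinyl member lowers the barrier in electronic energy above the separated molecules at ωB97M-V/def2-TZVP//B3LYP-D3(BJ)/def2-SVP in the gas phase by 3.9 kcal/mol, from 6.9 kcal/mol to 3.0 kcal/mol.

Next I look at each transition state. The changed group stands on C2. The bond to ask about now is C2-C4. How long is it in each member? As computed, C2-C4 at the transition state of the acetyl member, 2.50 Å, is longer than that bond at the transition state of the vinyl member, 2.45 Å. How far has it come? By bond order is meant the Wiberg bond order in the IAO basis, at B3LYP-D3(BJ)/def2-SVP. For this bond, the share of its change in bond order that C2-C4 has made at the transition state of the acetyl member, 24%, and that at the transition state of the vinyl member, 24%, are about the same.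

Then I turn to the other new bond, at the opposite end of the dipole. For C1-C5, C1-C5 at the transition state of the acetyl member, 2.19 Å, is shorter than that bond at the transition state of the vinyl member, 2.30 Å. Its progress comes next: the share of its change in bond order that C1-C5 has made at the transition state of the acetyl member, 38%, is larger than that at the transition state of the vinyl member, 32%.

Now I line up the two new bonds inside each member. In the acetyl case, C2-C4 at the transition state of the acetyl member, 2.50 Å, is longer than C1-C5, 2.19 Å. In the vinyl case, C2-C4 at the transition state of the vinyl member, 2.45 Å, is longer than C1-C5, 2.30 Å.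

What about the position on the path? The transition state is early in both members.

Where does the step end? The calculation has an answer for the pair: the reaction energy in electronic energy between the separate, relaxed molecules of the two sides at ωB97M-V/def2-TZVP//B3LYP-D3(BJ)/def2-SVP in the gas phase for the vinyl member, -69.6 kcal/mol, is lower than that for the acetyl member, -57.7 kcal/mol.

Does the C1-C5 distance at the transition state go along with the barrier here?

In this pair the lower barrier in electronic energy above the separated molecules at ωB97M-V/def2-TZVP//B3LYP-D3(BJ)/def2-SVP in the gas phase goes with the longer C1-C5 distance at the transition state.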